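In one reaction the azide `Cc1ccc([N:8]=[N+:7]=[N-:9])cc1` carries a 4-methylphenyl ring on N8; in the other the azide `CC(C)(C)[N:8]=[N+:7]=[N-:9]` carries a tert-butyl group on the same nitrogen. In the first case N8 is bonded to a ring carbon, and in the second to a carbon that carries three methyl groups. Both azides meet the alkyne `C[C:5]#[C:4]Br`, in which C4 bears bromine and C5 bears a methyl group. The 4-methylphenyl member, as drawn, is `Cc1ccc([N:8]=[N+:7]=[N-:9])cc1.C[C:5]#[C:4]Br>>Cc1ccc(-[n:8]2[n:7][n:9][c:4](Br)[c:5]2C)cc1`. Two bonds form, N8-C5 and N9-C4, and N7 stands between the two nitrogen ends, so a ring closes with the three nitrogens and both alkyne carbons in it. The one change therefore sits directly on an atom that gains a bond, and the new partner of that atom is the methyl-bearing carbon. The alkyne and the three nitrogens of the azide are the same as drawn in both reactions.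

The forecaster reasoned that the 4-methylphenyl ring would be conjugated with the azide and that bending at the transition state would give up part of that conjugation. The tert-butyl group should carry no such penalty, and its inductive donation should help the interaction with the alkyne. The forecaster expected a cost on the other side, where the tert-butyl group would come close to the methyl group on C5. It judged that this cost would stay below the cost of the lost conjugation. The forecaster concluded that the tert-butyl member would have the lower barrier by a small margin.

Unless something else is named, barriers are counted from the separated molecules and given in electronic energy, in the gas phase, at ωB97M-V/def2-TZVP//B3LYP-D3(BJ)/def2-SVP. The blind forecast that the tert-butyl member would have the lower barrier does not hold: the barrier in electronic energy above the separated molecules at ωB97M-V/def2-TZVP//B3LYP-D3(BJ)/def2-SVP in the gas phase for the 4-methylphenyl member, 21.3 kcal/mol, is lower than that for the tert-butyl member, 22.8 kcal/mol. On the size of the separation, the blind forecast of 1.5 kcal/mol for the gap by which the tert-butyl member would lie below the other, both barriers taken in electronic energy above the separated molecules at ωB97M-V/def2-TZVP//B3LYP-D3(BJ)/def2-SVP in the gas phase, came out 3.0 kcal/mol too large. The barrier in electronic energy above the separated molecules at ωB97M-V/def2-TZVP//B3LYP-D3(BJ)/def2-SVP in the gas phase of the 4-methylphenyl member lies 1.5 kcal/mol below that of the tert-butyl member.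

The two transition states can now be taken bond by bond. Charges are IAO charges and bond orders are Wiberg bond orders in the IAO basis, at B3LYP-D3(BJ)/def2-SVP. The varied group stands on N8. The bond to ask about is N8-C5, and then N9-C4 at the other end of the azide. The two members are about the same in the share of its change in bond order that N8-C5 has made, the share of its change in bond order that N9-C4 has made, the charge on C5 and the charge on C4, all at the transition state. Within each member the two forming bonds can be set against each other: at the transition state of the tert-butyl member, N9-C4 and N8-C5 are about equally far along, and N9-C4 and N8-C5 are about equally far along at the transition state of the 4-methylphenyl member. Along the path, the transition state is early in both members. The charges on the two outer nitrogens carry the contrast between the members. Starting from the atom that bears the varied group, the charge on N8 at the transition state of the tert-butyl member, -0.23 e, is more negative than that at the transition state of the 4-methylphenyl member, -0.19 e. At the other end of the azide, the charge on N9 at the transition state of the 4-methylphenyl member, -0.13 e, is more positive than that at the transition state of the tert-butyl member, -0.16 e.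

Where the path ends, the reaction energy in electronic energy between the separate, relaxed molecules of the two sides at ωB97M-V/def2-TZVP//B3LYP-D3(BJ)/def2-SVP in the gas phase for the tert-butyl member, -74.9 kcal/mol, and that for the 4-methylphenyl member, -74.9 kcal/mol, are about the same. For the method that supplied the geometries, the barrier in electronic energy above the separated molecules at B3LYP-D3(BJ)/def2-SVP in the gas phase for the 4-methylphenyl member, 16.1 kcal/mol, is lower than that for the tert-butyl member, 17.6 kcal/mol.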